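`COC(OC)[C@:3]1(C(F)(F)F)[CH2:7][C:1](=O)[O:4]1`

C3 carries a trifluoromethyl group and a dimethoxymethyl group. C7 is a plain methylene. C1 is a carbonyl carbon, and O4 links it to C3. The lactone ring as drawn has four atoms.

I write the step out: `COC(OC)[C@:3]1(C(F)(F)F)[CH2:7][C:1](=O)[O:4]1>>COC(OC)[C:3](C(F)(F)F)=[CH2:7].O=[C:1]=[O:4]`.

The step drawn here, read from left to right, is a loss of carbon dioxide from a beta-lactone ([2+2] cycloreversion to an alkene).

I read the changes off the two sides. C7-C1 breaks and C3-O4 breaks. C7-C3 rises to a double bond, and O4-C1 rises to a double bond.

What should the barrier be? The forecaster pictured a strongly asynchronous saddle point with C3-O4 breaking ahead of C7-C1. It reasoned that partial positive charge would build on C3. It reasoned that the trifluoromethyl group would destabilise that charge and push the barrier up. The forecaster expected weak stabilisation from the dimethoxymethyl group and none from C7. It judged that the barrier would lie above that of a simple alkyl-substituted lactone.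

And the overall energy? The forecaster thought that opening the ring and losing carbon dioxide would make the step clearly downhill. It reasoned that the trifluoromethyl group on the product alkene would trim that gain.

Before I quote an energy, I fix the convention: the level is ωB97M-V/def2-TZVP//B3LYP-D3(BJ)/def2-SVP in the gas phase and the energies are given in electronic energy, unless something else is named; a barrier is counted from the reactant at its lowest located minimum.

How high is the saddle point? The calculation gives a barrier in electronic energy above the reactant at its lowest located minimum at ωB97M-V/def2-TZVP//B3LYP-D3(BJ)/def2-SVP in the gas phase that comes to 47.6 kcal/mol.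

The blind forecast of 43.0 kcal/mol for the barrier in electronic energy above the reactant at its lowest located minimum at ωB97M-V/def2-TZVP//B3LYP-D3(BJ)/def2-SVP in the gas phase lies 4.6 kcal/mol under the calculated value.

Now I walk through the kinds of energy, starting from that bare electronic barrier. First comes zero-point energy, with a barrier in electronic energy with zero-point energy above the reactant at its lowest located minimum at ωB97M-V/def2-TZVP//B3LYP-D3(BJ)/def2-SVP in the gas phase that comes to 45.3 kcal/mol. Enthalpy comes next, with a barrier in enthalpy above the reactant at its lowest located minimum at ωB97M-V/def2-TZVP//B3LYP-D3(BJ)/def2-SVP in the gas phase that comes to 45.6 kcal/mol.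

The free energy of activation is the gap in free energy between the saddle point and the reactant minimum.

The harmonic treatment gives a barrier in free energy (harmonic, 1 atm) above the reactant at its lowest located minimum at ωB97M-V/def2-TZVP//B3LYP-D3(BJ)/def2-SVP in the gas phase that comes to 45.1 kcal/mol. The low modes come next, with a barrier in free energy (low modes after Grimme, 1 atm) above the reactant at its lowest located minimum at ωB97M-V/def2-TZVP//B3LYP-D3(BJ)/def2-SVP in the gas phase that comes to 45.0 kcal/mol. Changing the standard state, I reach a barrier in free energy (harmonic, 1 M) above the reactant at its lowest located minimum at ωB97M-V/def2-TZVP//B3LYP-D3(BJ)/def2-SVP in the gas phase that comes to 45.1 kcal/mol. With both changes in place, I have a barrier in free energy (low modes after Grimme, 1 M) above the reactant at its lowest located minimum at ωB97M-V/def2-TZVP//B3LYP-D3(BJ)/def2-SVP in the gas phase that comes to 45.0 kcal/mol.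

Now I keep the geometries and change the method.

The barrier in electronic energy above the reactant at its lowest located minimum in the gas phase, always with the saddle point and the minima on both sides as optimised at B3LYP-D3(BJ)/def2-SVP, comes to 41.9 kcal/mol at B3LYP-D3(BJ)/def2-SVP, 42.1 kcal/mol at B3LYP/6-31G(d), 48.5 kcal/mol at M06-2X/def2-TZVP, 47.1 kcal/mol at ωB97X-D/def2-TZVP and 47.6 kcal/mol at ωB97M-V/def2-TZVP.

I take the shifts one at a time.

Set against B3LYP-D3(BJ)/def2-SVP, B3LYP/6-31G(d)//B3LYP-D3(BJ)/def2-SVP moves the barrier, counted from the reactant at its lowest located minimum, by 0.2 kcal/mol, which counts as about the same, both in electronic energy in the gas phase.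

Set against B3LYP-D3(BJ)/def2-SVP, M06-2X/def2-TZVP//B3LYP-D3(BJ)/def2-SVP raises the barrier, counted from the reactant at its lowest located minimum, by 6.6 kcal/mol, both in electronic energy in the gas phase.

Set against B3LYP-D3(BJ)/def2-SVP, ωB97X-D/def2-TZVP//B3LYP-D3(BJ)/def2-SVP raises the barrier, counted from the reactant at its lowest located minimum, by 5.3 kcal/mol, both in electronic energy in the gas phase.

Where does the step lead? I go to the far end of the path.

The path ends with a -13.1 kcal/mol reaction energy in electronic energy between the minima at the two ends of the path at ωB97M-V/def2-TZVP//B3LYP-D3(BJ)/def2-SVP in the gas phase.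

The step also has a -15.0 kcal/mol reaction energy in electronic energy between the minima at the two ends of the path at B3LYP-D3(BJ)/def2-SVP in the gas phase.

The products show a -8.1 kcal/mol reaction energy in electronic energy between the separate, relaxed molecules of the two sides at ωB97M-V/def2-TZVP//B3LYP-D3(BJ)/def2-SVP in the gas phase.

The blind forecast of -18.0 kcal/mol for the reaction energy in electronic energy between the separate, relaxed molecules of the two sides at ωB97M-V/def2-TZVP//B3LYP-D3(BJ)/def2-SVP in the gas phase lies 9.9 kcal/mol under the calculated value.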